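Question: how does the methyl carbamate `CCNC(=O)OC` close to the hydroxy oxirane `CCN[C@]1(O)CO1`, where does the transition state lie along the path, and in what sequence do the bonds change?

The labelled reaction is `CCN[C:2](O[CH3:6])=[O:1]>>CCN[C@@:2]1([OH:1])O[CH2:6]1`. C2 is the carbonyl carbon of the reactant. It carries the doubly bonded O1, the ethylamino nitrogen and the ester oxygen. That ester oxygen in turn holds the methyl carbon C6, and H6 is one of the hydrogens on C6. In the product C2, C6 and the former ester oxygen make a ring of three atoms, and C2 bears a hydroxyl group next to the ethylamino group. Four changes can be read off the drawings. C2-C6 forms, which closes the ring. O1-H6 forms. C6-H6 breaks. C2-O1 drops to a single bond. The reacting atoms C2, O1, H6 and C6 form a ring of four atoms at the transition state.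

What would one expect from the structures alone? The forecaster reasoned that the carbamate would give up the conjugation of its nitrogen and oxygen lone pairs with the carbonyl group. It reasoned that the hydrogen would have to travel along a bent route inside the tight ring of four atoms, and that both donor groups on the carbonyl carbon should make it unwilling to accept a new bond to carbon. The forecaster concluded that the barrier should lie beyond ordinary thermal reach. The forecaster judged the product to be destabilized against the carbamate, so the transition state was expected to come late. On the sequence, the forecaster thought that the bond from the methyl carbon to the hydrogen would stretch first, and that the hydrogen would commit to the oxygen only once the ring was close to shut. With a single saddle and no shelf in between, the path should run in one stage.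

Two conventions come before the numbers. For what follows, energies are given in electronic energy at B3LYP-D3(BJ)/def2-SVP in the gas phase, unless something else is named, and a barrier is counted from the minimum at the reactant end of the path. As for the bonding measures, the bond orders are of Wiberg's kind, in the IAO basis and the charges are IAO charges.

The place to look now is the top of the path, where the question is where H6 stands between C6 and O1 and how close C6 has come to C2. The calculation gives that at 53% of the stretch of the path in which the bonds change the electronic energy at B3LYP-D3(BJ)/def2-SVP in the gas phase is 83.4 kcal/mol above the minimum at the reactant end of the path, with C2-C6 at 2.04 Å (bond order 0.27), O1-H6 at 0.99 Å (0.73), C6-H6 at 2.10 Å (0.09). For the height of the step the calculation gives an 83.4 kcal/mol barrier in electronic energy above the minimum at the reactant end of the path at B3LYP-D3(BJ)/def2-SVP in the gas phase. A second level on the same geometry gives an 81.2 kcal/mol barrier in electronic energy above the minimum at the reactant end of the path at ωB97M-V/def2-TZVP//B3LYP-D3(BJ)/def2-SVP in the gas phase. On the height, the blind forecast of 80.0 kcal/mol for the barrier in electronic energy above the minimum at the reactant end of the path at B3LYP-D3(BJ)/def2-SVP in the gas phase came out 3.4 kcal/mol too low. On the position, the blind forecast that the transition state would be late holds: judged by how far the bond changes have come, the transition state is late.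

Next comes the sequence of the bond changes. For the ring closure against the hydrogen transfer, the calculation finds that along the path C2-C6 lags behind O1-H6. So the forecaster's guess that the hydrogen would commit to the oxygen only once the ring was close to shut does not hold. For the two bonds to H6, the blind forecast that C6-H6 would change before O1-H6 along the path does not hold: along the path C6-H6 and O1-H6 change together.

What remains is the product side of the path, where the carbon-carbon distance of the oxirane ring is the thing to watch. The calculation gives that at 95% of the stretch of the path in which the bonds change the electronic energy at B3LYP-D3(BJ)/def2-SVP in the gas phase is 67.5 kcal/mol above the minimum at the reactant end of the path, with C2-C6 at 1.71 Å (bond order 0.77), O1-H6 at 0.96 Å (0.84), C6-H6 at 2.35 Å (0.01). On the shape of the path, the blind forecast that the path would run in one stage holds: the path runs in one stage.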